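In `C[C@H:3]1[CH:4]=[C:8](c2ncco2)[CH2:7][C:9](=O)[O:1]1>>C/[CH:3]=[CH:4]/[C:8](c1ncco1)=[CH2:7].O=[C:9]=[O:1]` the bonds that have to break are C7-C9 and C3-O1; every bond of the two products joins atoms already bonded in the reactant. As drawn, from left to right, this step is a retro-hetero-Diels-Alder loss of carbon dioxide from a 3,6-dihydro-2-pyranone to a diene. The reactant is a six-membered ring of C3, C4, C8, C7, C9 and O1. C9 is the carbonyl carbon of a cyclic ester, with an exocyclic oxygen beside the ring oxygen O1, and O1 is bonded to C3 as well. C3 is a stereocentre and carries a methyl group and a hydrogen. C4 carries a hydrogen, C8 carries an oxazole ring, attached through the ring carbon between nitrogen and oxygen, and C7 is a methylene between C8 and C9. The product side holds two molecules. One is carbon dioxide, made up of C9, O1 and the exocyclic oxygen: O1-C9 rises to a double bond. The other is an open-chain diene built on C3, C4, C8 and C7. C4-C3 rises to a double bond, drawn trans. C7-C8 rises to a double bond, with C7 as a terminal methylene. C8-C4 drops to a single bond, the link between the two double bonds. The stereocentre at C3 is gone: in the diene that carbon is an alkene carbon bearing the methyl group and one hydrogen. The geometries come from B3LYP-D3(BJ)/def2-SVP and stay the same at both levels; the comparison is of electronic energies in the gas phase; a reaction energy is the difference between the separate, relaxed molecules of the two sides. This step's reaction energy reads 5.0 kcal/mol at B3LYP-D3(BJ)/def2-SVP and -0.7 kcal/mol at B3LYP-D3(BJ)/def2-TZVP; that is a shift of -5.7 kcal/mol; the two levels give the reaction energy opposite signs. For this class (492 counted steps), shifts run from -7.1 kcal/mol to -5.9 kcal/mol in eight cases of ten, with a median of -6.4 kcal/mol; this step, one of those counted, lies over that span. For a further step of this class, the reaction energy at B3LYP-D3(BJ)/def2-TZVP is estimated as the one at B3LYP-D3(BJ)/def2-SVP less 6.4 kcal/mol, give or take 0.7 kcal/mol, that span's farthest reach from its median; what the margin covers is the shift's spread among the counted steps, not the error of either level. For this step the rule yields 5.0 kcal/mol less 6.4 kcal/mol, that is -1.4 kcal/mol; the value computed at B3LYP-D3(BJ)/def2-TZVP is -0.7 kcal/mol; the two values lie 0.7 kcal/mol apart, inside the margin; a step beyond the span's end nearer the median can still lie inside the margin, which is the span's longer side. On the same geometries ωB97M-V/def2-TZVP gives this step a reaction energy of +5.3 kcal/mol. Whether the step is uphill or downhill therefore depends on the level.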